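`[H]/[N:9]=[C:6](C)/[C:5](N)=[CH:1]\C.[CH4:8]`

C1-C8, N9-H8 and C8-H8: which of these are made and which are broken? Read them off the reaction as drawn: `[H]/[N:9]=[C:6](C)/[C:5](N)=[CH:1]\C.[CH4:8]>>C/[C:6]([NH2:9])=[C:5](\N)[CH:1](C)[CH3:8]`. A carbon-carbon bond forms, a hydrogen-nitrogen bond forms, a carbon-hydrogen bond breaks, a carbon-carbon single bond becomes a double bond, a carbon-carbon double bond becomes a single bond and a carbon-nitrogen double bond becomes a single bond: this step and the other members of its class, steps that start from two molecules, taken from a public data set and computed anew, share this pattern of bonds. In the steps of one class the same bonds change and the same ones share an atom; the members have at most 9 non-hydrogen atoms.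

What do you start from? One molecule is an open chain with the reacting atoms N9, C6, C5 and C1 in a row: a double bond joins N9 and C6, a single bond joins C6 and C5, and a double bond joins C5 and C1. What sits on those atoms? N9 carries one hydrogen, C6 a methyl group, C5 an amino group, and C1 one hydrogen and a methyl group. And the partner? It is methane, with C8 as its carbon and H8 as the one of its four hydrogens that reacts.

Now take the changes one by one. C8-H8 breaks. C1-C8 forms as a new bond at one end of the chain, and N9-H8 forms as a new bond at the other end. Along the chain, C6-N9 drops to a single bond, C5-C6 rises to a double bond, and C1-C5 drops to a single bond. At the saddle point, you have C1, C5, C6, N9, H8 and C8 as a ring of six atoms. What do you find on the reacting atoms in the product? C1 now bears two methyl groups and one hydrogen, and N9 is an amino group on C6.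

In this class two molecules meet at the saddle point; its barriers here are measured from the separated molecules, at B3LYP-D3(BJ)/def2-SVP, on that level's own geometries and harmonic frequencies, each gas ideal at 1 atm, 298.15 K. Zero-point energy, thermal enthalpy and entropy all change on the way up; the first two changes, and minus the temperature times the third, make the electronic barrier a free energy of activation. For this step the calculation gives 51.7 kcal/mol in electronic energy and 59.8 kcal/mol in free energy: its correction is +8.1 kcal/mol. Two molecules become one unit at the saddle point, so free motion turns into vibration: the entropy term alone comes to +10.6 kcal/mol. 48 steps counted for the class: a median correction of +10.1 kcal/mol, four in five between +8.0 kcal/mol and +11.2 kcal/mol; this step's correction lies inside that range. To estimate a further step of this class, add 10.1 kcal/mol to its electronic barrier and expect to be within 2.1 kcal/mol, as for at least four in five counted steps. This step's own sum, 61.8 kcal/mol, misses the computed 59.8 kcal/mol by 2.0 kcal/mol: inside the margin.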